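`[Pd+:4]([c:6]1c(c(C#N)c(F)c(c1F)C#N)C(=C1NCCN1)C(=O)c1ccc(OC)cc1)(<-[OH:5][B-:2](O)(O)[c:3]1ccc(F)cc1)<-[P:1](c1ccccc1)(C)C`

Next to the metal sit the aryl carbon C6, the phosphorus P1 and the oxygen O5, and the step runs like this: `[Pd+:4]([c:6]1c(c(C#N)c(F)c(c1F)C#N)C(=C1NCCN1)C(=O)c1ccc(OC)cc1)(<-[OH:5][B-:2](O)(O)[c:3]1ccc(F)cc1)<-[P:1](c1ccccc1)(C)C>>[Pd:4]([c:3]1ccc(F)cc1)([c:6]1c(c(C#N)c(F)c(c1F)C#N)C(C(c1ccc(OC)cc1)=O)=C1NCCN1)(<-[P:1](c1ccccc1)(C)C)<-[OH:5][B:2](O)O`. C6 belongs to a ring with two fluorines, two nitrile groups and a side arm bearing a ketone, a methoxyphenyl ring and a five-membered ring with two nitrogens. P1 belongs to dimethylphenylphosphine. O5 leads to B2, which carries two further hydroxyl groups and, through C3, the fluorophenyl ring. What happens at C3? In kind, the step is a transmetalation from a bound boronate. Pd4-C3 forms and C3-B2 breaks. C3 already touches Pd4 at the start, though the drawing shows no bond between the two. A neural network potential named OrbMol v2 yielded the energies and geometries.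

The forecaster, who saw only the drawing, judged the cationic palladium quite electrophilic, with its electron-poor aryl and compact, good phosphine donor, and took C3 as nucleophilic despite the para fluorine. O5 already held boron near the metal and C3 already touched Pd4, so little reorganisation seemed necessary: C3 had only to slide across while boron went from tetrahedral to trigonal. The phosphine opposite the new bond worked against it somewhat, but the cationic metal compensated, and the forecaster settled on a modest barrier. Cation and anion collapsed into a neutral complex, and a strong metal-aryl bond replaced a weak borate carbon-boron bond, so the step looked clearly downhill. The gain seemed limited, however, as boric acid was a weak oxygen donor and the new aryl lay opposite phosphine. The forecaster placed the saddle point fairly early to central.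

What did the calculation give? Barriers count from the starting form, in gas-phase electronic energy. The step needs a climb of 10.7 kcal/mol to the saddle point. The path began from one starting conformer. For the barrier the forecast stood at 10.0 kcal/mol, 0.7 kcal/mol too low. The step ends 13.2 kcal/mol below its start. The reverse direction faces a return barrier of 23.9 kcal/mol. The forecast of -14.0 kcal/mol for end minus start proved 0.8 kcal/mol too low. The potential stands in for ωB97M-V in def2-TZVPD.

And the geometry? At the top of the barrier C3 stands opposite P1, and O5 opposite C6. Pd4-C3 passes from 2.42 Å in the starting form to 2.16 Å at the top of the barrier and to 2.06 Å in the final form. The guess for the forming bond at the transition state, 2.20 Å, proved 0.04 Å too long. In the starting form C3-B2 is 1.65 Å, at the top of the barrier 1.99 Å. On the breaking bond at the saddle point the forecaster named 1.87 Å, which is 0.12 Å too short. What about boron? B2-O5 is 1.56 Å in the starting form, 1.49 Å at the top of the barrier and 1.40 Å in the final form. In the starting form the total of the angles between the oxygens at B2 is 328°, at the top of the barrier 343°, in the final form 360°. And the metal? Pd4-P1 goes from 2.23 Å through 2.28 Å at the top of the barrier to 2.34 Å. At the top of the barrier the angle C3-Pd4-O5 comes to 74°; it is 65° in the starting form and 91° in the final form. The angle C6-Pd4-O5 is 171° in the starting form, 170° at the top of the barrier and 177° in the final form. No further arrangement of the groups round palladium was computed.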